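`C1O[CH2:1][O:3]/[C:5]1=[N:7]\[CH3:8]`

Question: from the drawn structures alone, how high is the barrier, how long are C5-O3 and C8-H8 at the saddle point, and where does the transition state stand when `C/N=C1/COCO1` gives `C=[N+]=[C-]COC=O` and `[H][H]`?

The forecaster could see the structures, the list of changing bonds and the kind of quantity that was asked for; it saw nothing that the calculation produced. The labelled reaction is `C1O[CH2:1][O:3]/[C:5]1=[N:7]\[CH3:8]>>C(O[CH:1]=[O:3])[C-:5]=[N+:7]=[CH2:8].[H][H]`. In the reactant, C1 lies between two oxygen atoms in a ring of five atoms and bears H1. C5 is a member of that ring, is bonded to O3 and is doubly bonded to N7. N7 bears the methyl carbon C8 with H8. Between reactant and products, C1-H1 breaks, C8-H8 breaks and C5-O3 breaks, which opens the ring, while H8-H1 forms. The reacting atoms make a ring of seven atoms at the saddle point.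

The forecaster reasoned that nothing in the reactant would make this step easy. It reasoned that the two oxygen atoms at C1 would help the coming carbonyl group but would do little to weaken the bond to H1. The hydrogen on C8 was thought to be an ordinary methyl hydrogen, and its loss would have to be paid for by building the second double bond at nitrogen. The forecaster pictured the two hydrogen atoms as distant from each other, and it expected that they would have to be brought into contact while the ring opens. The forecaster judged the ylide product to be high in energy, so it expected a strongly uphill step. From this it inferred that the transition state should be late, with the ring bond from C5 to O3 largely gone. It expected that bond to be long and nearly broken, the methyl bond to H8 to be clearly stretched, and the barrier to be very high.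

The energies at B97-D3/def2-mSVP are electronic energies with zero-point energy in the gas phase, each side as the set optimised it, the molecules of a side together as one complex: the energies and the saddle point come from the data set of Grambow, Pattanaik and Green, which checked that the motion of the imaginary mode fits the bonds that change and reports no path followed down from the saddle point. Ours, at B3LYP-D3(BJ)/def2-SVP on the set's geometries, are the bond orders (Wiberg, IAO basis), the IAO charges and any energy named at that level.

For the geometry of the saddle point the calculation gives H8-H1 at 0.89 Å and C5-O3 at 1.70 Å and C1-H1 at 1.71 Å and C8-H8 at 1.62 Å at the transition state. The reactant has C5-O3 at 1.39 Å in the reactant and C8-H8 at 1.10 Å. On the shares of change: C5-O3 stands at 40% of its change in bond order at the transition state, and C8-H8 stands at 68% of its change in bond order. Over the whole set, on average the four forming and breaking bonds stand at 60% of their change in bond order. The saddle point has a single imaginary frequency of 1067i cm-1.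

For the energies the calculation gives a barrier above the reactant that comes to 82.5 kcal/mol. The step has a 33.2 kcal/mol reaction energy. The back reaction has a 49.3 kcal/mol reverse barrier above the products' complex.

Now the verdicts, item by item. On the ring bond: the blind forecast of 2.05 Å for C5-O3 at the transition state is 0.35 Å longer than the calculated value. On the methyl bond to hydrogen: the forecast of 1.45 Å for C8-H8 is 0.17 Å shorter than the calculated value. On the position of the saddle point: the blind forecast that the transition state would be late does not hold: the transition state is central. On the height: the blind forecast of 88.0 kcal/mol for the barrier lies 5.5 kcal/mol over the calculated value.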